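`C[C@@H:5]1[CH:2]=[C:7](CC#N)[CH2:4][C:3]1=[O:1]`

The bonds to be broken are C5-C3 and C4-C3, and the drawing marks none to be made, in the reaction `C[C@@H:5]1[CH:2]=[C:7](CC#N)[CH2:4][C:3]1=[O:1]>>C/[CH:5]=[CH:2]/[C:7](CC#N)=[CH2:4].[C-:3]#[O+:1]`. As drawn, from left to right, this step is a cheletropic loss of carbon monoxide from a cyclic ketone to a diene. The reactant, `C[C@@H:5]1[CH:2]=[C:7](CC#N)[CH2:4][C:3]1=[O:1]`, has a five-membered ring that holds the ketone group and one carbon-carbon double bond. C3 is the carbonyl carbon, double-bonded to O1 and joined to C5 and C4. C5 is a stereocentre as drawn, carrying a methyl group and one hydrogen, and C4 is a methylene carbon. C2 carries one hydrogen and is double-bonded to C7, which carries the cyanomethyl group. The product side has two molecules. One is the open-chain diene `[CH2:4]=[C:7](/[CH:2]=[CH:5]/C)CC#N`, in which C5-C2 rises to a double bond, C7-C4 rises to a double bond and C2-C7 drops to a single bond. The new C5-C2 double bond is drawn trans, with the methyl group on C5 across from C7 on C2, and the stereocentre at C5 is gone. C4 is now a methylene end. The other molecule is carbon monoxide, `[C-:3]#[O+:1]`, made up of C3 and O1: C3-O1, drawn double in the reactant, is drawn triple here, with a formal negative charge on C3 and a formal positive charge on O1. Each reaction energy is taken between the separate, relaxed molecules of the two sides; both levels are run on one set of geometries, from B3LYP-D3(BJ)/def2-SVP; the energies are electronic, in the gas phase. This step's reaction energy reads 27.4 kcal/mol at B3LYP-D3(BJ)/def2-SVP and 23.1 kcal/mol at ωB97M-V/def2-TZVP: a shift of -4.3 kcal/mol. In this class, with 454 steps counted, the median shift is -4.6 kcal/mol and eight of ten fall between -6.5 kcal/mol and -3.4 kcal/mol; this step is among those counted and lies inside that span. As to a further step of the class, take 4.6 kcal/mol off the value at B3LYP-D3(BJ)/def2-SVP, and the result estimates that step's reaction energy at ωB97M-V/def2-TZVP, give or take 1.9 kcal/mol, as far as that span reaches from the median; the margin tells how well the one level can stand in for the other in this class, not how accurate either is. For this step the rule yields 27.4 kcal/mol less 4.6 kcal/mol, that is 22.8 kcal/mol; the calculation at ωB97M-V/def2-TZVP has 23.1 kcal/mol; the difference, 0.3 kcal/mol, is inside the margin.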